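What the forecaster could see were the drawn structures, the bonds that change, the level and the medium; every number of the calculation stayed hidden from it. As drawn, from left to right, this step is an allylboration of an aldehyde. Partner A is `CO[B:4]([CH2:8]/[CH:3]=[CH:9]/Cl)OC`, which bears C3, B4, C8 and C9, and partner B is `[O:1]=[CH:6]C(F)F`, which bears O1 and C6.

In partner A, boron B4 carries two methoxy groups and is bonded to the methylene carbon C8. C8 is joined to C3, and C3 carries a double bond to C9, which bears the chlorine. In partner B, the carbonyl carbon C6 is double-bonded to O1 and carries the difluoromethyl group. Two bonds form, C9-C6 and B4-O1, and one breaks, C8-B4. C3-C8 rises to a double bond, C9-C3 drops to a single bond and O1-C6 drops to a single bond. In the product B4 bears three oxygen atoms, C9 keeps the chlorine and is bonded to C6, and C3 and C8 form a terminal vinyl group.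

The forecaster reasoned that a small and fairly Lewis-acidic boron would bind the carbonyl oxygen easily. The forecaster argued that the difluoromethyl group would draw electron density out of the carbonyl and lower the barrier further. The chlorine on C9 should in turn withdraw from the allyl end that must act as the nucleophile and blunt it somewhat. The forecaster inferred its figure for the barrier from the balance of these effects. The forecaster thought that a strong boron-oxygen bond replacing a weaker carbon-boron bond would make the step strongly downhill. The forecaster reasoned that such a step with early boron-oxygen coordination should have an early saddle point. It reasoned that the boron-oxygen distance should already be short there, a little beyond a normal dative bond. It expected the carbon-boron bond at C8 to have only begun to stretch from its normal length.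

Unless something else is named, an energy here is an electronic energy at ωB97M-V/def2-TZVP on geometries from B3LYP-D3(BJ)/def2-SVP in the gas phase, and a barrier is counted from the separated molecules. For the step as a whole, the calculation has a -50.6 kcal/mol reaction energy in electronic energy between the separate, relaxed molecules of the two sides at ωB97M-V/def2-TZVP//B3LYP-D3(BJ)/def2-SVP in the gas phase. The computed path passes over a barrier of 4.6 kcal/mol in electronic energy above the separated molecules at ωB97M-V/def2-TZVP//B3LYP-D3(BJ)/def2-SVP in the gas phase. The blind forecast of 13.5 kcal/mol for the barrier in electronic energy above the separated molecules at ωB97M-V/def2-TZVP//B3LYP-D3(BJ)/def2-SVP in the gas phase lies 8.9 kcal/mol over the calculated value.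

At the saddle point the reacting atoms form a ring of six atoms in a chair. This structure carries a single imaginary frequency of 220i cm-1, and the path runs in one stage. The optimised transition state has a B4-O1 distance of 1.64 Å at the transition state, on the way to a B4-O1 distance of 1.37 Å at the product end of the path. The blind forecast of 1.62 Å for B4-O1 at the transition state is 0.02 Å shorter than the calculated value and counts as a hit. The bond being given up runs from a C8-B4 distance of 1.59 Å at the reactant end of the path to a C8-B4 distance of 1.71 Å at the transition state. The forecast of 1.70 Å for C8-B4 is 0.01 Å shorter than the calculated value and counts as a hit. The carbon-carbon bond being made stands at a C9-C6 distance of 2.36 Å, with a C9-C6 distance of 1.54 Å at the product end of the path as its end point. Along the path C9-C6 and C8-B4 change together. Three bonds share the motion over the saddle point. C9-C6 makes up 67% of the stretching of the three forming and breaking bonds in the imaginary mode, B4-O1 makes up 25% of the stretching of the three forming and breaking bonds in the imaginary mode and C8-B4 makes up 8% of the stretching of the three forming and breaking bonds in the imaginary mode.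

Two pairings of frontier orbitals link the partners. The HOMO of partner A at -6.4 eV at B3LYP-D3(BJ)/def2-SVP faces the LUMO of partner B at -1.9 eV at B3LYP-D3(BJ)/def2-SVP. The HOMO of partner B at -7.8 eV at B3LYP-D3(BJ)/def2-SVP faces the LUMO of partner A at 0.4 eV at B3LYP-D3(BJ)/def2-SVP. The gap from the HOMO of partner B to the LUMO of partner A at B3LYP-D3(BJ)/def2-SVP, 8.2 eV, is larger than the gap from the HOMO of partner A to the LUMO of partner B at B3LYP-D3(BJ)/def2-SVP, 4.5 eV.

How far have the bonds come at the saddle point? By bond order is meant the Wiberg bond order in the IAO basis, by charge the IAO charge, at B3LYP-D3(BJ)/def2-SVP. Between the partners, partner A has taken up 0.05 e of charge at the transition state and partner B has given up 0.05 e of charge at the transition state. The bonds that form or break show a bond order of 0.24 for C9-C6 at the transition state, a bond order of 0.57 for B4-O1 and a bond order of 0.71 for C8-B4. The three bonds that change in order show a bond order of 1.18 for C3-C8, a bond order of 1.59 for C9-C3 and a bond order of 1.53 for O1-C6. Counted from one end of the path to the other, C9-C6 stands at 23% of its change in bond order, B4-O1 stands at 52% of its change in bond order and C8-B4 stands at 23% of its change in bond order. B4-O1 is further along than C9-C6 at the transition state, and at the transition state, C8-B4 is less advanced than B4-O1. The three forming and breaking bonds have made 33% of their change in bond order on average at the transition state, with a synchronicity of 0.71 at the transition state. The blind forecast that the transition state would be early holds: the saddle point is early.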